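Of the bonds to be made and broken in `O=[C:4]1[CH2:6][C@@H:7](c2ncco2)[O:1]1>>O=[C:4]=[CH2:6].c1coc([CH:7]=[O:1])n1`, the drawing marks two, C6-C7 and O1-C4, and both break. As drawn, from left to right, this step is a [2+2] cycloreversion of a beta-lactone to a ketene and a carbonyl compound. The reactant `O=[C:4]1[CH2:6][C@@H:7](c2ncco2)[O:1]1` is a four-membered lactone whose ring runs from O1 through C4, C6 and C7 and back to O1. C4 is the carbonyl carbon of the lactone, bonded to its exocyclic oxygen, to the ring oxygen O1 and to the methylene carbon C6. C7 carries one hydrogen, the ring oxygen O1 and an oxazole ring, joined through the oxazole carbon that stands between the nitrogen and the oxygen of that ring; C7 is the one stereocentre of the reactant. C6-C4 rises to a double bond in the ketene `[CH2:6]=[C:4]=O`, where C4 has two double bonds, one to C6 and one to its oxygen. C7-O1 rises to a double bond in the aldehyde `[O:1]=[CH:7]c1ncco1`, where C7 is the aldehyde carbon. Barriers are told in electronic energy, at B3LYP-D3(BJ)/def2-SVP; the zero of every barrier is the reactant at its lowest located minimum; every structure stays as optimised in the gas phase; a solvent model changes the energy alone. This step's barrier is 53.0 kcal/mol in a conductor-like polarizable continuum model of acetonitrile and 53.7 kcal/mol in the SMD (solvation model based on density) continuum model of acetonitrile; that makes a shift of +0.7 kcal/mol. Across the 167 steps counted in this class, the median of the shifts is +0.5 kcal/mol, and +0.3 kcal/mol to +0.8 kcal/mol is the span of eight in ten; this step is one of the counted; it lies within that span. When a further step of the class is taken up, the class's rule gives that step's barrier in the SMD model of acetonitrile as the one in the conductor-like model of acetonitrile plus 0.5 kcal/mol, in most cases within 0.3 kcal/mol, the farthest that the span runs from its median; the margin takes up the spread of the shift: how near a continuum model comes to a real solvent is another matter; with 0.3 kcal/mol of margin on 0.5 kcal/mol, eight cases of ten share the sign of the shift, while its size runs from +0.3 kcal/mol to +0.8 kcal/mol. For the step at hand, 53.0 kcal/mol plus 0.5 kcal/mol gives 53.5 kcal/mol; computed in the SMD model of acetonitrile, the barrier is 53.7 kcal/mol, so that 0.2 kcal/mol lies between the two, inside the margin; had nothing been added, 0.7 kcal/mol would lie between the two.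

How often such an estimate holds was counted on some computed cases of the class; for further cases it may hold less often.

On the same geometries the more reliable ωB97M-V/def2-TZVP puts this step's gas-phase barrier 7.6 kcal/mol higher than B3LYP-D3(BJ)/def2-SVP does.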